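What could the forecaster see, and what not? It saw the reactant `N([CH:3]=[O:1])[NH:9][CH3:4]`, the product `N1[CH:3]([O:1][CH3:4])[NH:9]1`, the list of changing bonds, the level and the medium. It saw no number of the calculation.

What do the drawn structures ask for? In the reactant the methyl carbon C4 is bonded to N9, and C3 carries a double bond to O1. In the product the methyl carbon is bonded to O1, and N9 is bonded to C3, so a ring of three atoms has closed. Between the two pictures N9-C3 forms, C4-O1 forms and C4-N9 breaks, while C3-O1 drops to a single bond. The reacting atoms C3, O1, C4 and N9 make up a ring of four atoms at the saddle point.

How high did the forecaster think the barrier would be? The forecaster pictured a flattened methyl group bridging N9 and O1, and it thought this arrangement awkward. It reasoned that the stabilisation of the amide would be destroyed, since the carbonyl carbon would become tetrahedral. The forecaster judged the small ring of the product costly to build, and it expected a very high barrier on these counts.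

What look did it give the transition state? The forecaster reasoned that an uphill step of this kind should have a late transition state. It expected the bond from the methyl carbon to N9 to be largely broken and stretched. The new ring bond was expected to be clearly forming but longer than in the product.

What does the geometry at the saddle point look like? The calculation gives lengths of 1.46 Å for N9-C3 and 2.16 Å for C4-O1 and 2.13 Å for C4-N9 at the transition state.

How far has each bond changed there? A word on the quantities: the bond orders are of Wiberg's kind, in the IAO basis and the charges are IAO charges, at B3LYP-D3(BJ)/def2-SVP on the data set's geometries. On the ring bond, N9-C3 stands at 89% of its change in bond order at the transition state. On the two bonds of the methyl carbon, C4-O1 stands at 43% of its change in bond order, and C4-N9 stands at 57% of its change in bond order. The calculation also gives C3-O1 with a bond order of 1.23. Over the set, on average the three forming and breaking bonds stand at 63% of their change in bond order.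

What do the energies stand on? For what comes next, the level is B3LYP-D3/TZVP in the gas phase and the energies are given in electronic energy, unless something else is named; a barrier is counted from the reactant as the data set optimised it on its own. The saddle point and the energies, at B3LYP-D3/TZVP, come from the RGD1 data set, which assigned the saddle point to this reaction with a trained classifier and reports no path followed from it at a DFT level; ours, on the data set's geometries, are the bond orders and charges, at B3LYP-D3(BJ)/def2-SVP.

How high is the climb? The calculation gives a 99.7 kcal/mol barrier in electronic energy at B3LYP-D3/TZVP in the gas phase (above the reactant as the data set optimised it on its own). Between the two sides it gives a 34.8 kcal/mol reaction energy in electronic energy at B3LYP-D3/TZVP in the gas phase (between the molecules of the two sides, each as the data set optimised it on its own). For the back reaction it gives a reverse barrier in electronic energy at B3LYP-D3/TZVP in the gas phase (above the product as the data set optimised it on its own) that comes to 64.9 kcal/mol.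

What became of each item? On the barrier: the blind forecast of 72.0 kcal/mol for the barrier in electronic energy at B3LYP-D3/TZVP in the gas phase (above the reactant as the data set optimised it on its own) came out 27.7 kcal/mol too low. On the look of the saddle point: the blind forecast that the transition state would be late holds: this is a late transition state. On the ring bond: the blind forecast of 1.85 Å for N9-C3 at the transition state came out 0.39 Å too long. On the bond from the methyl carbon to nitrogen: the forecast of 2.05 Å for C4-N9 came out 0.08 Å too short, which counts as a hit.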